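What sits on the reacting atoms of `Br/[CH:2]=[CH:8]/[O:3][CH2:1][CH:4]=[CH2:9]`? C2 carries the bromine and is doubly bonded to C8. C8 is tied to the ether oxygen O3, and O3 holds the methylene C1 of an allyl group, whose other two carbons are C4 and the terminal C9. To reach `Br[C@@H:2]([CH2:9][CH:4]=[CH2:1])[CH:8]=[O:3]`, C2-C9 forms and O3-C1 breaks. Along with that, C8-O3 rises to a double bond, C1-C4 rises to a double bond, C2-C8 drops to a single bond, and C4-C9 drops to a single bond. The reacting atoms make a ring of six at the transition state, in a chair.

How high is the climb, judged from the drawing alone? The forecaster reasoned that the price is the stretching of the carbon-oxygen bond and the pyramidalizing of the two bonding carbons before the carbonyl group pays back. It thought that bromine loses its conjugation with the enol ether on the way, and that this should push the barrier up somewhat. The forecaster argued that a halogen next to an aldehyde is less well placed than one on a vinyl carbon, so it expected less energy to be released than with no halogen there, though the step should still run clearly downhill.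

A number needs a convention: energies are given in electronic energy at ωB97M-V/def2-TZVP//B3LYP-D3(BJ)/def2-SVP in the gas phase, unless something else is named, and a barrier is counted from the reactant at its lowest located minimum. Under it the calculation finds a 30.7 kcal/mol barrier in electronic energy above the reactant at its lowest located minimum at ωB97M-V/def2-TZVP//B3LYP-D3(BJ)/def2-SVP in the gas phase. On that climb, the blind forecast of 29.0 kcal/mol for the barrier in electronic energy above the reactant at its lowest located minimum at ωB97M-V/def2-TZVP//B3LYP-D3(BJ)/def2-SVP in the gas phase was 1.7 kcal/mol too low, which counts as a hit. For the two ends of the step, the blind forecast of -16.0 kcal/mol for the reaction energy in electronic energy between the separate, relaxed molecules of the two sides at ωB97M-V/def2-TZVP//B3LYP-D3(BJ)/def2-SVP in the gas phase was 3.5 kcal/mol too high.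

Is this the only barrier that the saddle point allows? What has to be known next is the kind of energy. With the vibrational ground level counted in, going from electronic energy to electronic energy with zero-point energy at B3LYP-D3(BJ)/def2-SVP in the gas phase lowers the barrier, counted from the reactant at its lowest located minimum, by 1.4 kcal/mol. The enthalpy of activation is the difference in heat content between saddle point and reactant, thermal energy of motion included. Computed that way, going from electronic energy to enthalpy at B3LYP-D3(BJ)/def2-SVP in the gas phase lowers the barrier, counted from the reactant at its lowest located minimum, by 1.8 kcal/mol. The next kind to ask about is the free energy, where the same saddle point shows a 30.4 kcal/mol barrier in free energy (harmonic, 1 atm) above the reactant at its lowest located minimum at ωB97M-V/def2-TZVP//B3LYP-D3(BJ)/def2-SVP in the gas phase. How are the soft vibrations handled? The other treatment yields a 30.0 kcal/mol barrier in free energy (low modes after Grimme, 1 atm) above the reactant at its lowest located minimum at ωB97M-V/def2-TZVP//B3LYP-D3(BJ)/def2-SVP in the gas phase. And the standard state? There one finds a 30.4 kcal/mol barrier in free energy (harmonic, 1 M) above the reactant at its lowest located minimum at ωB97M-V/def2-TZVP//B3LYP-D3(BJ)/def2-SVP in the gas phase.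

From where is the count taken? A second starting point is the minimum into which the path itself runs back, and from there the step has a 29.2 kcal/mol barrier in electronic energy above the minimum at the reactant end of the path at ωB97M-V/def2-TZVP//B3LYP-D3(BJ)/def2-SVP in the gas phase.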